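`C[C:7](O)=[O:1].N[CH:6](N)O`

Two amino groups, a hydroxyl group and the hydrogen H6 sit on C6, and a methyl group, a hydroxyl group and the doubly bonded oxygen O1 sit on C7, in the reaction `C[C:7](O)=[O:1].N[CH:6](N)O>>C[C:7](O)([OH:1])[C:6](N)(N)O`. Its class: steps of two public data sets, computed anew, in which bonds between the same elements form, break and change their order in the same pattern. The molecule holding C7 is acetic acid, `C[C:7](=[O:1])O`: C7 is its carboxyl carbon and O1 its carbonyl oxygen. The molecule holding C6, `N[CH:6](N)O`, is built around that one carbon, which has the two nitrogens and an oxygen as neighbours and H6 as its fourth. H6 is the one hydrogen on carbon in this molecule; the other hydrogens stand on nitrogen and oxygen, carry no label and remain where they are in the product. Neither molecule carries a formal charge, and the product carries none.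

Two bonds form and one breaks in this step, and a fourth bond changes its order. C6-H6 breaks. H6-O1 forms, which passes H6 from carbon to oxygen. C6-C7 forms, a new carbon-carbon bond between the two molecules. C7-O1 drops to a single bond. As drawn, the hydroxyl group and the methyl group on C7 take no part in these changes, and the same goes for the amino groups and the hydroxyl group on C6: each remains bonded to the carbon that bore it. At the saddle point the reacting atoms C6, C7, O1 and H6 form a ring of four atoms. The product, `C[C:7](O)([OH:1])[C:6](N)(N)O`, is one molecule joined through the new C6-C7 bond: C7 now bears the methyl group and two hydroxyl groups, one of them O1 with the former H6, and C6 bears the two amino groups and its hydroxyl group.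

On geometries from B3LYP-D3(BJ)/def2-SVP throughout: electronic energies in the gas phase, with barriers from the separated molecules. Between M06-2X/def2-TZVP and ωB97M-V/def2-TZVP this step's barrier moves by +1.2 kcal/mol: from 78.4 kcal/mol to 79.6 kcal/mol. The class's own record, 89 steps computed alike: a median move of +0.6 kcal/mol, eight of ten from -0.9 kcal/mol to +1.2 kcal/mol: this step lies at the upper edge of that span. What to allow for on a next step of this class computed alike: 1.5 kcal/mol around the barrier at M06-2X/def2-TZVP with the class's median added, as in eight of ten or more of these steps. For this step too the sum came within the allowance: 79.0 kcal/mol, 0.6 kcal/mol from its barrier at ωB97M-V/def2-TZVP; with nothing added the two barriers lie 1.2 kcal/mol apart; this step is one of the 89 steps counted.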